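What actually sits on the reacting atoms? In `C[CH:4](C)[N:1](C)C` the nitrogen N1 carries two methyl groups and an isopropyl group, and C4 is the central carbon of that isopropyl group. In `N[C:8](=[O:2])O` the carbon C8 carries an amino group, a hydroxyl group and the doubly bonded oxygen O2.

The step as drawn is `C[N:1](C)[CH:4](C)C.N[C:8](O)=[O:2]>>C[N:1](C)[C@:8](N)(O)[O:2][CH:4](C)C`. Reading both sides, N1-C8 forms, C4-O2 forms, C4-N1 breaks, and C8-O2 drops to a single bond. On the right, C8 carries four groups: the amino group, the hydroxyl group, the dimethylamino group through N1, and the oxygen O2, which now bears the isopropyl group. At the transition state the reacting atoms form a ring of four atoms.

What would one say from the drawing alone? The forecaster reasoned that the amino and hydroxyl groups would deactivate the carbonyl at C8, yet the amine should still be a decent nucleophile. The attack of N1 on C8 was expected to be the easy part and to come first, building up a tetrahedral arrangement with separated charges. The forecaster thought the transfer of C4 from N1 to O2 would be the hard part. The forecaster argued that C4 could reach no linear displacement geometry inside the four-membered ring. That migration was thought to dominate the barrier, so the transition state should sit late. The forecaster concluded that the nitrogen attack would be largely complete before the alkyl shift began, and that the path would run in two stages through a single transition state. The forecaster reasoned from the deactivated carbonyl, the four-center transfer and the separated charges to a figure for the barrier.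

Four matters have to be settled: the sequence, the shape of the path, the place of the transition state and the height of the barrier. Each needs a number, and each number needs its convention. The level is B3LYP-D3(BJ)/def2-SVP in the gas phase and the energies are given in electronic energy, unless something else is named; a barrier is counted from the complex of the two partners. Bond orders are Wiberg bond orders in the IAO basis.

What should be inspected at any place on the path? Three bonds: the length and the bond order of N1-C8, C4-O2 and C4-N1. 25% into the stretch of the path in which the bonds change, the electronic energy at B3LYP-D3(BJ)/def2-SVP in the gas phase stands at 35.9 kcal/mol above the complex of the two partners; N1-C8 is 1.83 Å long (bond order 0.45), C4-O2 is 2.60 Å long (0.01), C4-N1 is 1.60 Å long (0.91).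

A sequence needs more than one point. What has to be known is where along the stretch each bond passes its midpoint. N1-C8 is half changed at 30% of the stretch of the path in which the bonds change, and C4-O2 is half changed at 79% of that stretch. For the breaking bond, C4-N1 is half changed at 64% of that stretch. Along the path C4-N1 lags behind N1-C8. The blind forecast that N1-C8 would change before C4-O2 along the path holds: along the path N1-C8 changes before C4-O2.

Next comes the overall form of the change. As for the shape of the path, the forecast that the path would run in two stages does not hold: along the path the bonds change in one stage.

Where, on that same stretch, does the energy peak? The transition state comes at 71% of the stretch of the path in which the bonds change. And which bonds stand where at that saddle point? At the transition state, C4-O2 is less advanced than N1-C8, and at the transition state, C4-O2 is less advanced than C4-N1. On its position, the blind forecast that the transition state would be late holds: judged by how far the bond changes have come, the transition state is late.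

How high is that saddle point? The climb comes out as a barrier of 77.7 kcal/mol in electronic energy above the complex of the two partners at B3LYP-D3(BJ)/def2-SVP in the gas phase. Beside it stands a barrier of 79.1 kcal/mol in electronic energy above the complex of the two partners at ωB97M-V/def2-TZVP//B3LYP-D3(BJ)/def2-SVP in the gas phase. The blind forecast of 58.0 kcal/mol for the barrier in electronic energy above the complex of the two partners at B3LYP-D3(BJ)/def2-SVP in the gas phase came out 19.7 kcal/mol too low.

Past the saddle point, the same three bonds are worth one more reading. 75% into the stretch of the path in which the bonds change, the electronic energy at B3LYP-D3(BJ)/def2-SVP in the gas phase stands at 77.1 kcal/mol above the complex of the two partners; N1-C8 is 1.50 Å long (bond order 0.86), C4-O2 is 2.13 Å long (0.38), C4-N1 is 2.30 Å long (0.27). At 75% of that stretch the path is not yet at its end: the energy there lies 58.3 kcal/mol above the minimum at the product end of the path. The path carries an 18.8 kcal/mol reaction energy in electronic energy between the minima at the two ends of the path at B3LYP-D3(BJ)/def2-SVP in the gas phase.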